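What sits on the reacting atoms in `C[C:6](=O)[O:8]/[CH:7]=[N:9]/C1CC1>>C[C:6](=O)[N:9](C1CC1)[CH:7]=[O:8]`? C6 is the acetyl carbon, with a methyl group and a carbonyl oxygen, and it is bonded to O8. O8 links it to C7, a carbon with one hydrogen. C7 is double-bonded to N9, which carries the cyclopropyl ring. What must change? N9-C6 forms and O8-C6 breaks. C7-O8 rises to a double bond and C7-N9 drops to a single bond. As drawn, from left to right, this step is a Mumm rearrangement.

What would one expect from the structures alone? The forecaster expected N9 to be a moderately reactive nucleophile. It reasoned that the attack would have to build a tetrahedral centre at C6 in a cyclic transition state. The forecaster judged that this transition state would be costly. It assumed that no external nucleophile would help. The forecaster expected the step to run downhill. It argued that an imide should be more stable than the imidate ester with its weaker ester linkage. It reasoned that trading a carbon-oxygen single bond and a carbon-nitrogen double bond for a carbon-nitrogen single bond and a carbon-oxygen double bond should pay.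

Before any number can be weighed, one has to ask what is being counted. The level is ωB97M-V/def2-TZVP//B3LYP-D3(BJ)/def2-SVP in the gas phase and the energies are given in electronic energy, unless something else is named; a barrier is counted from the reactant at its lowest located minimum. How high, then, is the saddle point? The climb comes out as a 23.3 kcal/mol barrier in electronic energy above the reactant at its lowest located minimum at ωB97M-V/def2-TZVP//B3LYP-D3(BJ)/def2-SVP in the gas phase. The blind forecast of 33.0 kcal/mol for the barrier in electronic energy above the reactant at its lowest located minimum at ωB97M-V/def2-TZVP//B3LYP-D3(BJ)/def2-SVP in the gas phase was 9.7 kcal/mol too high.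

Is the bare electronic energy enough? Zero-point energy is the vibrational energy that a molecule keeps even at absolute zero. With it included, the calculation has a 22.7 kcal/mol barrier in electronic energy with zero-point energy above the reactant at its lowest located minimum at ωB97M-V/def2-TZVP//B3LYP-D3(BJ)/def2-SVP in the gas phase. Enthalpy brings a 22.3 kcal/mol barrier in enthalpy above the reactant at its lowest located minimum at ωB97M-V/def2-TZVP//B3LYP-D3(BJ)/def2-SVP in the gas phase. The harmonic treatment of free energy brings a 23.6 kcal/mol barrier in free energy (harmonic, 1 atm) above the reactant at its lowest located minimum at ωB97M-V/def2-TZVP//B3LYP-D3(BJ)/def2-SVP in the gas phase. What of the low modes? Their treatment yields a 23.3 kcal/mol barrier in free energy (low modes after Grimme, 1 atm) above the reactant at its lowest located minimum at ωB97M-V/def2-TZVP//B3LYP-D3(BJ)/def2-SVP in the gas phase. And the standard state? The other setting yields a 23.6 kcal/mol barrier in free energy (harmonic, 1 M) above the reactant at its lowest located minimum at ωB97M-V/def2-TZVP//B3LYP-D3(BJ)/def2-SVP in the gas phase and a 23.3 kcal/mol barrier in free energy (low modes after Grimme, 1 M) above the reactant at its lowest located minimum at ωB97M-V/def2-TZVP//B3LYP-D3(BJ)/def2-SVP in the gas phase.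

From where is the climb counted? A second starting point yields a 22.4 kcal/mol barrier in electronic energy above the minimum at the reactant end of the path at ωB97M-V/def2-TZVP//B3LYP-D3(BJ)/def2-SVP in the gas phase.

Where does the step lead? This path ends in a reaction energy in electronic energy between the minima at the two ends of the path at ωB97M-V/def2-TZVP//B3LYP-D3(BJ)/def2-SVP in the gas phase that comes to -13.2 kcal/mol. The same minima show a reaction energy in electronic energy between the minima at the two ends of the path at B3LYP-D3(BJ)/def2-SVP in the gas phase that comes to -15.3 kcal/mol. The separate molecules show a reaction energy in electronic energy between the separate, relaxed molecules of the two sides at ωB97M-V/def2-TZVP//B3LYP-D3(BJ)/def2-SVP in the gas phase that comes to -15.9 kcal/mol. The blind forecast of -17.0 kcal/mol for the reaction energy in electronic energy between the separate, relaxed molecules of the two sides at ωB97M-V/def2-TZVP//B3LYP-D3(BJ)/def2-SVP in the gas phase was 1.1 kcal/mol too low, which counts as a hit.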